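`CO[B:5](OC)[CH2:3]/[CH:4]=[CH:2]/Cl.FC[CH:6]=[O:7]`

Two methoxy groups sit on the boron atom B5 of `CO[B:5](OC)[CH2:3]/[CH:4]=[CH:2]/Cl`, and its third bond goes to the methylene carbon C3. C3 stands next to the double bond between C4 and C2. The alkene carbon C2 bears a chlorine atom and a hydrogen, and the chlorine and C3 are drawn trans across that double bond. The partner `FC[CH:6]=[O:7]` is an aldehyde: its carbonyl carbon C6 carries a hydrogen and a fluoromethyl group, and O7 is the carbonyl oxygen.

Drawn as one step, the two molecules give the product: `CO[B:5](OC)[CH2:3]/[CH:4]=[CH:2]/Cl.FC[CH:6]=[O:7]>>CO[B:5](OC)[O:7][C@@H:6](CF)[C@H:2](Cl)[CH:4]=[CH2:3]`.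

As drawn, from left to right, this step is an allylboration of an aldehyde.

Which bonds are made? Two of them. C2-C6 forms between the chlorine-bearing alkene carbon and the carbonyl carbon. B5-O7 forms between the boron atom and the carbonyl oxygen.

Which bond is lost? One bond breaks, C3-B5, the link between boron and the methylene carbon.

What becomes of the double bonds? C2-C4 drops to a single bond, and C4-C3 rises to a double bond. O7-C6 drops to a single bond, which leaves a carbon-oxygen single bond in place of the carbonyl group.

Which atoms make up the saddle point's ring? The reacting atoms C2, C4, C3, B5, O7 and C6 form a ring of six atoms there, in a chair.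

What is new in `[CH2:3]=[CH:4][C@@H:2](Cl)[C@H:6](CF)[O:7][B:5](OC)OC`? The new carbon-carbon bond joins a chlorine-bearing carbon to an oxygen-bearing carbon, both drawn as stereocentres. C2 carries a terminal vinyl group, and boron bears three oxygen atoms.

On geometries from B3LYP-D3(BJ)/def2-SVP throughout: electronic energies in the gas phase, with barriers from the complex of the two partners. Counted from the separated molecules this step's barrier at B3LYP-D3(BJ)/def2-SVP is 0.0 kcal/mol: the two first bind to a complex 10.5 kcal/mol below them, and it is from that complex that the climb to the saddle point starts; so the barriers here count from it. One caution: in a basis of this size each partner borrows the other's basis functions once the two are close, which lowers the complex and the transition state by a few kcal/mol against the separated molecules (basis-set superposition).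

+3.2 kcal/mol: by so much this step's barrier moves from B3LYP-D3(BJ)/def2-SVP, 10.5 kcal/mol, to B3LYP-D3(BJ)/def2-TZVP, 13.7 kcal/mol. Among the 112 steps of its class computed alike the median move is +3.2 kcal/mol; between +2.5 kcal/mol and +3.6 kcal/mol lie eight of ten: this step lies inside that span. A next step of this class computed alike: its barrier at B3LYP-D3(BJ)/def2-SVP plus the class's median, give or take 0.7 kcal/mol, is what to expect at B3LYP-D3(BJ)/def2-TZVP: it held in eight of ten or more of these steps. For this step too the sum came within the allowance: 13.7 kcal/mol, 0.0 kcal/mol from its barrier at B3LYP-D3(BJ)/def2-TZVP; with nothing added the two barriers lie 3.2 kcal/mol apart; this step is itself among the 112 steps counted.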